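Which groups sit at the reacting atoms of `C/[N+:7]([CH2-:8])=[CH:9]\[C:6](C)=O.C[C:3]#[CH:5]>>C[N:7]1[CH2:8][CH:5]=[C:3](C)[C@H:9]1[C:6](C)=O`? As drawn, from left to right, this step is a 1,3-dipolar cycloaddition of an azomethine ylide to an alkyne.

In the ylide, C8 is a methylene end with a formal negative charge, bonded to N7. N7 carries a formal positive charge and a methyl group, and a double bond joins it to C9. C9 holds one hydrogen and an acetyl group, whose carbonyl carbon is C6. In the alkyne, C3 bears a methyl group and C5 bears a hydrogen.

Which atoms become bonded? Two bonds form. The new bond C9-C3 joins the acetyl-bearing carbon to the methyl-bearing alkyne carbon, and the new bond C8-C5 joins the methylene end to the alkyne carbon with the hydrogen.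

What becomes of the existing multiple bonds and the charges? C3-C5, a triple bond in the alkyne, is a double bond in the product. The double bond between carbon and nitrogen at C9 is a single bond there, and the product has no formal charges.

What ring results? The product has a ring of five atoms, in the order N7, C8, C5, C3, C9. C9 is a stereocentre in the product, with the configuration as drawn.

As its zero a barrier has the separated molecules; a solvent model enters by single points alone, on the geometries optimised in the gas phase; every barrier here is an electronic energy at B3LYP-D3(BJ)/def2-SVP. From the gas phase to a conductor-like polarizable continuum model of acetonitrile this step's barrier goes from 2.9 kcal/mol to 5.8 kcal/mol, and the shift is +2.9 kcal/mol. Taking the 142 counted steps of the class together, the median of the shifts is +2.6 kcal/mol, and +1.8 kcal/mol to +3.2 kcal/mol is the span of eight in ten; this step is one of the counted; it lies within that span. Turning to a further step of this class, the estimate of the barrier in the conductor-like model of acetonitrile is the value in the gas phase plus 2.6 kcal/mol; the margin that goes with the estimate is 0.8 kcal/mol (so far does the span reach from its median); no error of a continuum model is in that margin, only the spread of the shift. Carried out on this step, the rule gives 2.9 kcal/mol plus 2.6 kcal/mol, that is 5.5 kcal/mol, and the calculation in the conductor-like model of acetonitrile has 5.8 kcal/mol, a distance of 0.3 kcal/mol, inside the margin; with nothing added the gap would be 2.9 kcal/mol.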